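`NC(=O)N[CH2:6][C:1]#[N:4]`

Let us start with the bonds. C6-N4 forms, and C6-C1 breaks. Nothing else in the connectivity changes. We write the reactant on the left, `NC(=O)N[CH2:6][C:1]#[N:4]`, and the product on the right, `NC(=O)N[CH2:6][N+:4]#[C-:1]`. The methylene carbon C6 carries the urea nitrogen on one side and the cyano group on the other. In the reactant it holds the cyano group through C1. In the product it holds the same two atoms through N4, and the drawing now puts a formal positive charge on N4 and a formal negative charge on C1. The triple bond between C1 and N4 is drawn on both sides of the arrow, and the urea part is drawn the same on both sides as well.

What does the saddle point look like? C6 has to be in touch with both ends of the two-atom unit while it passes from one to the other, so at the saddle point the reacting atoms C6, C1 and N4 form a ring of three atoms.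

Now the questions we want to put on the board. How high is the climb for this migration? How much does that height move when we keep the structures and change the level? And what is the share of the dispersion term in it?

We need a convention for the energies, and here it is: barriers are counted from the minimum at the reactant end of the path; unless something else is named they are given in electronic energy, in the gas phase, at B3LYP-D3(BJ)/def2-SVP.

For the climb itself the calculation gives a barrier of 56.0 kcal/mol in electronic energy above the minimum at the reactant end of the path at B3LYP-D3(BJ)/def2-SVP in the gas phase. Leaving out the dispersion term, we get a barrier of 56.6 kcal/mol in electronic energy above the minimum at the reactant end of the path at B3LYP/def2-SVP//B3LYP-D3(BJ)/def2-SVP in the gas phase. The next functional on our list gives a barrier of 53.4 kcal/mol in electronic energy above the minimum at the reactant end of the path at M06-2X/def2-TZVP//B3LYP-D3(BJ)/def2-SVP in the gas phase. The remaining one gives a barrier of 52.3 kcal/mol in electronic energy above the minimum at the reactant end of the path at ωB97M-V/def2-TZVP//B3LYP-D3(BJ)/def2-SVP in the gas phase.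

Then the other end of the path. The calculation gives a reaction energy of 17.7 kcal/mol in electronic energy between the minima at the two ends of the path at B3LYP-D3(BJ)/def2-SVP in the gas phase, and with the dispersion term left out a reaction energy of 18.0 kcal/mol in electronic energy between the minima at the two ends of the path at B3LYP/def2-SVP//B3LYP-D3(BJ)/def2-SVP in the gas phase. The two other functionals give a reaction energy of 17.3 kcal/mol in electronic energy between the minima at the two ends of the path at M06-2X/def2-TZVP//B3LYP-D3(BJ)/def2-SVP in the gas phase and a reaction energy of 17.5 kcal/mol in electronic energy between the minima at the two ends of the path at ωB97M-V/def2-TZVP//B3LYP-D3(BJ)/def2-SVP in the gas phase.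

Now the shifts, in the same order. As the calculation has it, at B3LYP-D3(BJ)/def2-SVP, in electronic energy, the D3(BJ) dispersion term moves the barrier, counted from the minimum at the reactant end of the path, by 0.6 kcal/mol, which counts as about the same. Next, going from B3LYP-D3(BJ)/def2-SVP to M06-2X/def2-TZVP//B3LYP-D3(BJ)/def2-SVP, in electronic energy in the gas phase, lowers the barrier, counted from the minimum at the reactant end of the path, by 2.6 kcal/mol. And for the remaining functional, going from B3LYP-D3(BJ)/def2-SVP to ωB97M-V/def2-TZVP//B3LYP-D3(BJ)/def2-SVP, in electronic energy in the gas phase, lowers the barrier, counted from the minimum at the reactant end of the path, by 3.7 kcal/mol.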